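`N#Cc1cccc([C:1]2=[CH:4][CH2:3][CH2:2]2)c1>>N#Cc1cccc([C:1]([CH:4]=[CH2:3])=[CH2:2])c1`

`CC(C)(C)OC(=O)[C:1]1=[CH:4][CH2:3][CH2:2]1>>CC(C)(C)OC(=O)[C:1]([CH:4]=[CH2:3])=[CH2:2]`

The pair shown is made of two reactions of a single class: from left to right as drawn, an electrocyclic ring opening of a cyclobutene each time.

C2-C3 is the one bond that breaks, and it is the same bond in the 3-cyanophenyl member and the tert-butoxycarbonyl member. Left-hand side of each: a four-membered ring of C1, C2, C3 and C4, with its double bond between C1 and C4. Right-hand side of each: an open chain of those four carbons, running C2, C1, C4, C3, with C2 and C3 as methylene ends. C1-C2 rises to a double bond. C3-C4 rises to a double bond. C1-C4 drops to a single bond.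

Now the one group that differs between the members. It stands on C1 on both sides, directly on an atom whose bonds change. In the 3-cyanophenyl member, C1 carries a benzene ring through one ring carbon, and the cyano group sits meta to that carbon. In the tert-butoxycarbonyl member, C1 carries the carbonyl carbon of an ester, and the tert-butyl group stands on the singly bonded ester oxygen. C2, C3 and C4 carry no part of either group.

Neither the kind of energy nor the level changes: each number is an electronic reaction energy at B3LYP-D3(BJ)/def2-SVP; the four numbers rest on the structures optimised in the gas phase; both reaction energies are defined alike: the difference between the reactant and the product, each at its lowest located minimum, with the left-hand side subtracted; lower means more negative or less positive, and a lower member is named only where the two differ by more than 1.0 kcal/mol.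

The 3-cyanophenyl member's reaction energy in the gas phase amounts to -5.9 kcal/mol, the tert-butoxycarbonyl member's to -8.3 kcal/mol; the difference comes to 2.4 kcal/mol, and the lower value belongs to the tert-butoxycarbonyl member.

The 3-cyanophenyl member has a reaction energy of -6.2 kcal/mol in a conductor-like polarizable continuum model of acetonitrile, the tert-butoxycarbonyl member one of -7.8 kcal/mol: a difference of 1.6 kcal/mol, and the tert-butoxycarbonyl member lies lower.

Run the tert-butoxycarbonyl member's reaction forwards and the 3-cyanophenyl member's backwards, on paper: the energy of that exchange is the tert-butoxycarbonyl member's reaction energy less the 3-cyanophenyl member's.

The shifts from the gas phase to the conductor-like model of acetonitrile are -0.3 kcal/mol (the 3-cyanophenyl member) and +0.5 kcal/mol (the tert-butoxycarbonyl member); that takes the difference from -2.4 kcal/mol to -1.6 kcal/mol: a change of 0.8 kcal/mol.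

For this class the count runs over 177 pairs, which draw on 120 reactions: 0.3 kcal/mol is the median size of a difference's change, 0.6 kcal/mol that of a reaction energy's shift; in eight pairs out of ten the change is 0.7 kcal/mol or less; a lower member is named in the gas phase in 114 pairs; in the conductor-like model of acetonitrile that member stays lower in 107, gives way in none, and the call is too close in 7; this pair is part of that count.

For a pair of the class that was not counted, the difference in the conductor-like model of acetonitrile can be put equal to the one in the gas phase, a rule that is off by 0.7 kcal/mol or less eight times out of ten; in 107 of the 114 ranked pairs the lower member stays the same; for a single reaction energy the median shift is 0.6 kcal/mol, two times the difference's 0.3 kcal/mol or more; the counts compare one setting with the other and give no verdict on the continuum model.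

Carried over unchanged, this pair's difference would be off by 0.8 kcal/mol, outside the 0.7 kcal/mol allowed; in the gas phase as in the conductor-like model of acetonitrile, the lower reaction energy belongs to the tert-butoxycarbonyl member.

How often such an estimate holds was counted on some computed cases of the class; for further cases it may hold less often.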